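`C[B:9](C)[CH2:3]/[CH:7]=[CH:5]/C(F)(F)F`

I look at the drawn molecule before anything else. B9 carries two methyl groups and sits on the methylene end, C3. C3 is joined to C7, C7 is double-bonded to C5, and C5 carries the trifluoromethyl group. I write the step out: `C[B:9](C)[CH2:3]/[CH:7]=[CH:5]/C(F)(F)F>>C[B:9](C)[C@H:5](C(F)(F)F)[CH:7]=[CH2:3]`. As drawn, from left to right, this step is a 1,3-borotropic shift of an allylboron compound.

I commit to the bookkeeping. B9-C5 forms and B9-C3 breaks. C3-C7 rises to a double bond, and C7-C5 drops to a single bond.

What should this cost? The forecaster pictured the empty orbital on boron reaching into the pi system of the chain. It reasoned that the trifluoromethyl group would pull electron density out of the alkene. It reasoned that C5 would then be a poorer donor and that the barrier would rise somewhat. And the balance of the two sides? The forecaster judged the terminal vinyl group of the product to be less stable than the internal double bond of the reactant. It expected the trifluoromethyl group to sit better on a saturated carbon. The forecaster concluded that these effects would roughly cancel and leave the step slightly uphill.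

Now I need a number. The level is ωB97M-V/def2-TZVP//B3LYP-D3(BJ)/def2-SVP in the gas phase and the energies are given in electronic energy, unless something else is named; a barrier is counted from the reactant at its lowest located minimum. For the saddle point, the calculation gives a barrier in electronic energy above the reactant at its lowest located minimum at ωB97M-V/def2-TZVP//B3LYP-D3(BJ)/def2-SVP in the gas phase that comes to 13.2 kcal/mol. I keep that barrier as my reference. The blind forecast of 16.0 kcal/mol for the barrier in electronic energy above the reactant at its lowest located minimum at ωB97M-V/def2-TZVP//B3LYP-D3(BJ)/def2-SVP in the gas phase came out 2.8 kcal/mol too high.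

Next, the kind of energy. Zero-point energy is the vibrational energy that a molecule keeps even in its lowest state. With that term included, I write down a barrier in electronic energy with zero-point energy above the reactant at its lowest located minimum at ωB97M-V/def2-TZVP//B3LYP-D3(BJ)/def2-SVP in the gas phase that comes to 14.5 kcal/mol.

The calculation then lands on a barrier in enthalpy above the reactant at its lowest located minimum at ωB97M-V/def2-TZVP//B3LYP-D3(BJ)/def2-SVP in the gas phase that comes to 13.5 kcal/mol.

I note a barrier in free energy (harmonic, 1 atm) above the reactant at its lowest located minimum at ωB97M-V/def2-TZVP//B3LYP-D3(BJ)/def2-SVP in the gas phase that comes to 17.5 kcal/mol.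

I turn to the low modes. Their treatment yields a barrier in free energy (low modes after Grimme, 1 atm) above the reactant at its lowest located minimum at ωB97M-V/def2-TZVP//B3LYP-D3(BJ)/def2-SVP in the gas phase that comes to 16.3 kcal/mol.

The standard state remains. I write down a barrier in free energy (low modes after Grimme, 1 M) above the reactant at its lowest located minimum at ωB97M-V/def2-TZVP//B3LYP-D3(BJ)/def2-SVP in the gas phase that comes to 16.3 kcal/mol.

I keep the geometries and change the level. On the geometries optimised at B3LYP-D3(BJ)/def2-SVP, the saddle point's and those of the minima on both sides, the barrier in electronic energy above the reactant at its lowest located minimum in the gas phase comes to 14.4 kcal/mol at B3LYP-D3(BJ)/def2-SVP, 17.6 kcal/mol at B3LYP-D3(BJ)/def2-TZVP, 9.2 kcal/mol at M06-2X/6-31G(d), 14.4 kcal/mol at ωB97X-D/def2-TZVP and 13.2 kcal/mol at ωB97M-V/def2-TZVP. I take one shift from that row. In electronic energy in the gas phase, the change from B3LYP-D3(BJ)/def2-SVP to M06-2X/6-31G(d)//B3LYP-D3(BJ)/def2-SVP lowers the barrier, counted from the reactant at its lowest located minimum, by 5.2 kcal/mol.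

Continuum solvent comes now. Going from the gas phase to the SMD (solvation model based on density) continuum model of acetonitrile at B3LYP-D3(BJ)/def2-SVP, in electronic energy, moves the barrier, counted from the reactant at its lowest located minimum, by 0.1 kcal/mol, which counts as about the same. Then, going from the gas phase to the SMD (solvation model based on density) continuum model of toluene at B3LYP-D3(BJ)/def2-SVP, in electronic energy, moves the barrier, counted from the reactant at its lowest located minimum, by 0.2 kcal/mol, which counts as about the same.

Where does the step lead? I find a reaction energy of -1.0 kcal/mol in electronic energy between the minima at the two ends of the path at ωB97M-V/def2-TZVP//B3LYP-D3(BJ)/def2-SVP in the gas phase. The blind forecast of 1.5 kcal/mol for the reaction energy in electronic energy between the separate, relaxed molecules of the two sides at ωB97M-V/def2-TZVP//B3LYP-D3(BJ)/def2-SVP in the gas phase came out 1.7 kcal/mol too high, which counts as a hit.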